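On seeing the structures, the forecaster thought of a hydrogen shift tied to a ring closure. The starting ketone is `CC(=O)C(C)CN`, with labels `CC([C:4](C)=[O:8])[CH2:3]N`, and the product is `CC1[CH:3](N)[C:4]1(C)[OH:8]`. Reading the two drawings side by side, H3 sits on C3, the carbon that also bears the amino group, and it ends on the carbonyl oxygen O8. C3-H3 breaks, O8-H3 forms, and C3-C4 forms, so a three-membered carbon ring closes in the product. The reacting atoms C3, H3, O8 and C4 make a ring of four atoms at the saddle point.

What did the forecaster make of that arrangement? The forecaster reasoned that a hydrogen shift through so tight a ring should be electronically disfavoured. It reasoned that the carbon chain would have to close the small ring in the same motion, and that the hydrogen transfer would be badly bent. The forecaster thought the amino group on C3 might help somewhat, but it judged that this would leave the barrier very high. The forecaster assumed that the product would lie well above the ketone in energy, since a carbon-oxygen double bond would be traded for a single bond and a small ring. From this the forecaster inferred that the transition state should look like the product and should be late. The forecaster pictured C3-H3 as considerably stretched, and it expected O8-H3 to be only somewhat longer than a finished hydroxyl bond.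

What has to be known to test this? The geometry at the saddle point comes before anything else, and the hydrogen is the place to start. As a reference, the ketone shows a C3-H3 distance of 1.10 Å at the reactant end of the path. The optimised saddle point has a C3-H3 distance of 1.50 Å at the transition state. The forecast of 1.48 Å for C3-H3 came out 0.02 Å too short, which counts as a hit.

Where is the hydrogen relative to the oxygen that receives it? In the cyclopropanol the calculation finds an O8-H3 distance of 0.97 Å at the product end of the path. Between H3 and the oxygen the saddle point keeps an O8-H3 distance of 1.36 Å at the transition state. For this second contact, the forecast of 1.22 Å for O8-H3 came out 0.14 Å too short, which counts as a hit.

The carbon-carbon contact remains. It comes out as a C3-C4 distance of 1.77 Å, set against a C3-C4 distance of 1.53 Å at the product end of the path.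

Lengths alone do not say how much of each bond is there. A bonding measure is needed, and it needs a definition: by bond order is meant the Wiberg bond order in the IAO basis, by charge the IAO charge, at B3LYP-D3(BJ)/def2-SVP. On that measure, C3-H3 has covered 74% of the way to its product bond order at the transition state. For the new bond to oxygen, O8-H3 has covered 27% of the way to its product bond order. For the ring-closing bond, C3-C4 has covered 50% of the way to its product bond order. Averaged, the three forming and breaking bonds have made 50% of their change in bond order on average. On the position of the saddle point along the path, the blind forecast that the transition state would be late does not hold: this is a central transition state.

How does the hydrogen travel, in terms of charge? In the ketone the analysis assigns a charge of 0.13 e on H3 at the reactant end of the path, and at the saddle point a charge of 0.37 e on H3 at the transition state. The oxygen carries a charge of -0.41 e on O8 at the reactant end of the path and then a charge of -0.67 e on O8 at the transition state.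

Does the path hold a resting point between ketone and cyclopropanol? Here the path runs in one stage.

Only now does the question of height make sense, and it needs a convention: what follows is electronic energy at ωB97M-V/def2-TZVP on geometries from B3LYP-D3(BJ)/def2-SVP in the gas phase wherever nothing else is named, with each barrier counted from the minimum at the reactant end of the path. How far apart are the two ends? The computed path has a 21.1 kcal/mol reaction energy in electronic energy between the minima at the two ends of the path at ωB97M-V/def2-TZVP//B3LYP-D3(BJ)/def2-SVP in the gas phase. How much does the choice of functional matter for the climb? One functional yields an 88.5 kcal/mol barrier in electronic energy above the minimum at the reactant end of the path at B3LYP-D3(BJ)/def2-SVP in the gas phase. A second yields an 86.4 kcal/mol barrier in electronic energy above the minimum at the reactant end of the path at M06-2X/def2-TZVP//B3LYP-D3(BJ)/def2-SVP in the gas phase. The third, the one to be judged against, yields an 87.9 kcal/mol barrier in electronic energy above the minimum at the reactant end of the path at ωB97M-V/def2-TZVP//B3LYP-D3(BJ)/def2-SVP in the gas phase. The blind forecast of 72.0 kcal/mol for the barrier in electronic energy above the minimum at the reactant end of the path at ωB97M-V/def2-TZVP//B3LYP-D3(BJ)/def2-SVP in the gas phase came out 15.9 kcal/mol too low.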